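Start with what sits on and next to the reacting atoms in this drawing: `[F:6][C:5][F:9].CC[C:2]#[C:3]c1c(F)c(F)c(F)c(F)c1F>>CC[C:2]1=[C:3](c2c(F)c(F)c(F)c(F)c2F)[C@@:5]1([F:6])[F:9]`. The step drawn here, read from left to right, is an addition of a singlet carbene to an alkyne (a cyclopropene forms).

The carbene is difluorocarbene: one carbon, C5, with two fluorines, F6 and F9, attached to it and nothing else. It carries no hydrogen and no carbon group. The other partner is an internal alkyne, with its triple bond between C2 and C3, and neither of those two carbons bears a hydrogen. C2 carries an ethyl group, joined through its methylene end, with the methyl group one carbon further out. C3 carries a pentafluorophenyl ring, joined directly through a ring carbon. All five remaining ring positions hold fluorine, and that includes the two ring carbons right next to the point of attachment. The two ends of the triple bond are therefore different: one has a plain alkyl chain, the other a benzene ring with fluorine at every free position.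

Now the bonds. Two bonds form, C5-C2 and C5-C3, and both of them start from the one carbene carbon. C2-C3 drops to a double bond. No bond breaks in the drawing.

The product is a cyclopropene, a three-membered carbon ring with one double bond in it. Its ring atoms are C2, C3 and C5. C5 is now a saturated ring carbon bearing F6 and F9, and the double bond C2-C3 has the ethyl group on C2 and the pentafluorophenyl ring on C3.

Barriers from the complex of the two partners, in electronic energy, in the gas phase, on geometries optimised at B3LYP-D3(BJ)/def2-SVP. Counted from the separated molecules this step's barrier at B3LYP-D3(BJ)/def2-SVP is negative, -0.1 kcal/mol: the two first bind to a complex 5.3 kcal/mol below them, and the saddle point still lies below where they started; so the barriers here count from that complex. Keep basis-set superposition in mind: with a double-zeta basis, partners that sit close use each other's basis functions, so the complex and the saddle point both come out a few kcal/mol too low relative to the separated molecules. This step's barrier reads 5.2 kcal/mol at B3LYP-D3(BJ)/def2-SVP and 5.8 kcal/mol at B3LYP-D3(BJ)/def2-TZVP, a move by +0.6 kcal/mol. For that change the class's median is +0.6 kcal/mol over 111 steps computed alike; eight of ten lie between 0.0 kcal/mol and +1.1 kcal/mol; this step lies inside that span. In eight of ten or more of these steps the class's median, added to the barrier at B3LYP-D3(BJ)/def2-SVP, gave the barrier at B3LYP-D3(BJ)/def2-TZVP to within 0.6 kcal/mol: on a next step of the class computed alike allow for that much. For this step too the sum came within the allowance: 5.8 kcal/mol, 0.0 kcal/mol from its barrier at B3LYP-D3(BJ)/def2-TZVP; taken as it is, the barrier at B3LYP-D3(BJ)/def2-SVP misses that at B3LYP-D3(BJ)/def2-TZVP by 0.6 kcal/mol; this step is itself among the 111 steps counted.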